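What happens at the hydroxyl group of this substrate when the acetyl methylimidazolium and the isobutyrate meet it, and how large is the barrier?

Look at the drawing: `c1cc2c(n(-c3ccnc(N[C@H]4CC[C@H]([OH:9])CC4)n3)nc2)cc1.O=[C:7]([n+:1]1ccn(c1)C)C.CC(C)C(=O)[O-:8]>>C1C[C@H](CC[C@@H]1Nc1nc(-n2ncc3ccccc32)ccn1)[O:9][C:7](C)=O.C(C([OH:8])=O)(C)C.c1[n:1]ccn1C`. In the substrate, O9 carries H9 and stands on a carbon of the saturated ring. In the acetyl methylimidazolium, C7 is a carbonyl carbon that carries a methyl group and is bonded to N1 of the positively charged ring. The other ring nitrogen bears a methyl group. In the isobutyrate, O8 is an oxygen of the negatively charged carboxylate group. Comparing the two sides of the arrow, O9-C7 forms and H9-O8 forms, while C7-N1 breaks and O9-H9 breaks. In kind, the step is an acyl transfer from an acyl imidazolium ion to an alcohol, with a carboxylate taking the proton.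

Before any calculated number, let us reason from the structures, as a forecaster did. The forecaster was given the structures, the bonds that change, the method and what was asked, and no number. From the structures one would expect the acyl group on the imidazolium to be highly electrophilic. The ring should be a good neutral leaving group. The forecaster reasoned that the attack should therefore be easy. It expected the main cost to come from pulling the carboxylate's charge partly away from the cation during pyramidalization of the carbonyl carbon.

The proton needed its own argument. The forecaster reasoned that the alcohol was much less acidic than the carboxylic acid in the gas phase. It reasoned that the acidity at O9 would rise sharply with bonding to the cationic carbon. That should tie the proton transfer tightly to formation of the carbon-oxygen bond. The forecaster thought the carboxylate a strong base in the gas phase. It expected the proton at the transition state to sit a little closer to O8 than to O9.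

Now the calculated structures, with the proton as our entry. The reactant has an O9-H9 separation of 0.98 Å at the reactant end of the path, and the saddle point has O9-H9 measuring 1.17 Å in the transition structure. The guess of 1.24 Å for O9-H9 ended up 0.07 Å too long.

Turn to the carboxylate oxygen. The optimised transition state has H9-O8 of length 1.24 Å in the transition structure, and the product has an H9-O8 separation of 0.98 Å at the product end. The blind guess of 1.19 Å for H9-O8 in the transition structure was 0.05 Å too short. The guess that the proton would sit closer to O8 did not hold, as it sits closer to O9 at the transition state.

What about the carbonyl carbon? The computation returns C7-N1 of length 1.46 Å at the reactant end, then C7-N1 at 1.54 Å at the transition state. On the alcohol side, the saddle point has O9-C7 of length 1.79 Å at the saddle point, and the product has O9-C7 of length 1.36 Å at the product end of the path.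

Bond orders give a second view of the same structure. Bond orders are Wiberg values, from GFN2-xTB. Around C7, the transition state carries a bond order of 0.46 for O9-C7 at the saddle beside a bond order of 0.78 for C7-N1. Around the proton, it carries a bond order of 0.44 for O9-H9 beside a bond order of 0.38 for H9-O8.

So how high does the barrier lie? Barriers count from the starting minimum, in gas-phase electronic energy; in that minimum the molecules form one complex. The neural network potential OrbMol v2 yielded both geometries and energies. The potential stands in for ωB97M-V with def2-TZVPD. A small network taught on like steps at the potential's target DFT level adjusted the electronic energies and left the geometries unchanged. The reactants face a 9.6 kcal/mol barrier. The blind guess of 10.5 kcal/mol for the barrier was 0.9 kcal/mol too high. The start is one located arrangement of the partners, in one conformer, which need not be the lowest.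

And where does the step come out? The calculation places it at a reaction energy of -23.6 kcal/mol, between the two end minima, with the products together as one complex. Electronic energies contain no zero-point energy, and a hydrogen moves in this step. At the end of this path the imidazole has left the carbon; a shallow tetrahedral adduct on the way is not ruled out at the reference level.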